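The methoxy member: `COC(=O)[CH-:6][S@@+:9](C)[CH2:8][C:4](OC)=[CH2:2]>>COC(=O)[C@@H:6]([CH2:2][C:4](OC)=[CH2:8])[S:9]C`
The fluoro member: `COC(=O)[CH-:6][S@+:9](C)[CH2:8][C:4](F)=[CH2:2]>>COC(=O)[C@H:6]([CH2:2][C:4](F)=[CH2:8])[S:9]C`
Each of the two reactions drawn here, read from left to right, is a [2,3]-sigmatropic rearrangement of an allylic sulfonium or ammonium ylide.

Same in both: a sulfur ylide with an allyl chain on sulfur. S9 carries the formal positive charge and a methyl group. Its neighbour C6 carries the formal negative charge, one hydrogen and a methyl ester group. The third substituent on S9 is the chain, running from C8 to C4 to C2, with the double bond drawn between C4 and C2, which makes C2 a terminal methylene.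

Same bond changes in both as well: C2-C6 forms and C8-S9 breaks in the same step. Along with that, C4-C8 rises to a double bond and C2-C4 drops to a single bond.

The one group that differs sits on C4: the methoxy member has a methoxy group there, the fluoro member a fluorine atom. C4 is the central carbon of the chain. It is directly bonded to C2 and C8, the two chain atoms where a bond forms or breaks, and is itself in neither of those two bonds.

Each product is a neutral open-chain sulfide. S9 keeps its methyl group and C6, and C6 now holds S9, the ester group, a hydrogen and C2. C2 is a methylene linking C6 to C4, and C8 is the new terminal methylene.

The barriers are given in electronic energy, all of them at B3LYP-D3(BJ)/def2-SVP; gaps of 1.0 kcal/mol or less are left uncalled; no structure is optimised anew in the solvent model: the geometries are the gas-phase ones; for either member a barrier is the height above the reactant at its lowest located minimum. For the methoxy member the barrier in the gas phase is 9.8 kcal/mol, for the fluoro member it is 7.1 kcal/mol, a gap of 2.7 kcal/mol with the fluoro member as the lower. In a conductor-like polarizable continuum model of toluene the calculation gives 9.6 kcal/mol for the methoxy member and 6.6 kcal/mol for the fluoro member: the fluoro member has the lower barrier, by 3.0 kcal/mol. With the change of medium the methoxy member's barrier moves by -0.2 kcal/mol and the fluoro member's by -0.5 kcal/mol; the gap between the two, counted as the fluoro member's barrier less the methoxy member's, changes from -2.7 kcal/mol to -3.0 kcal/mol, by 0.3 kcal/mol. Over 30 counted pairs, made of 38 reactions of this class, a barrier's move has a median size of 0.4 kcal/mol, a gap's move one of 0.3 kcal/mol, and eight of ten gaps move by no more than 1.1 kcal/mol; of the 15 pairs with a called gap in the gas phase the order is the same in the conductor-like model of toluene for 13, the other way round for none and too close to call for 2; the class's count takes in this pair too. If a further pair of this class is in question, take the gap in the gas phase as the estimate of the gap in the conductor-like model of toluene, usually to within 1.1 kcal/mol; a barrier by itself moves by 0.4 kcal/mol in the median, more than a gap (0.3 kcal/mol) but less than twice as far; how true the continuum model is lies outside these numbers. Here the gap moves by 0.3 kcal/mol, which is within the allowance of 1.1 kcal/mol; and the order stands: the lower barrier is the fluoro member's in the gas phase and in the conductor-like model of toluene.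

How often such an estimate holds was counted on some computed cases of the class; for further cases it may hold less often.

B3LYP-D3(BJ)/def2-SVP puts the gas-phase barriers too low: on the same geometries ωB97M-V/def2-TZVP gives 19.4 kcal/mol for the methoxy member and 15.5 kcal/mol for the fluoro member.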